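The reactant `CNC(N)COC` carries its reacting atoms as `C[O:7][CH2:5][CH:1](N)[NH:9]C`. C1 and C5 are neighbouring carbons joined by a single bond. C1 bears a free amino group, one hydrogen and the methylamino nitrogen N9. C5 is a methylene carbon whose only heteroatom is the methoxy oxygen O7.

What must happen to reach `C[NH:9][CH2:5][CH:1](N)[O:7]C`? The two heteroatom groups trade places across the carbon-carbon bond. C5-N9 forms and C1-O7 forms. C5-O7 breaks and C1-N9 breaks. Nothing enters or leaves the molecule, and the four reacting atoms make up a ring of four atoms at the transition state.

How costly should such an exchange be? The forecaster reasoned that both heteroatoms would have to bridge the two carbons at once in a single transition state. It reasoned that such a bridged arrangement should be hard to reach, and its figure for the barrier followed from that.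

Which bond should give way at the outset? The forecaster argued that the lone pair of the free amino group on C1 could support positive charge growing on that carbon. It expected C1-N9 therefore to loosen at the smallest cost. The forecaster thought that C5 would have no such help, so that C5-O7 should stay largely intact for longer. From this it expected a path in two recognisable stages over one saddle.

Where should the saddle sit? The forecaster judged reactant and product to be alike in stability, and it expected a transition state roughly midway between them.

Now the path itself, beginning with two conventions. Throughout, energies are given in electronic energy at B3LYP-D3(BJ)/def2-SVP in the gas phase, unless something else is named, and a barrier is counted from the minimum at the reactant end of the path. For the bonds, the bond orders are of Wiberg's kind, in the IAO basis.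

What does the four-atom ring look like at the top of the path? There, at 41% of the stretch of the path in which the bonds change the electronic energy at B3LYP-D3(BJ)/def2-SVP in the gas phase is 79.1 kcal/mol above the minimum at the reactant end of the path, with C5-N9 at 1.60 Å (bond order 0.74), C1-O7 at 2.50 Å (0.06), C5-O7 at 2.20 Å (0.17), C1-N9 at 1.72 Å (0.60).

For the climb to this point the calculation gives a barrier in electronic energy above the minimum at the reactant end of the path at B3LYP-D3(BJ)/def2-SVP in the gas phase that comes to 79.1 kcal/mol. A single-point energy on the same geometries yields a barrier in electronic energy above the minimum at the reactant end of the path at ωB97M-V/def2-TZVP//B3LYP-D3(BJ)/def2-SVP in the gas phase that comes to 80.3 kcal/mol. On the height, the blind forecast of 50.0 kcal/mol for the barrier in electronic energy above the minimum at the reactant end of the path at B3LYP-D3(BJ)/def2-SVP in the gas phase was 29.1 kcal/mol too low.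

Where does this summit stand among the bond changes? The blind forecast that the transition state would be central holds: judged by how far the bond changes have come, the transition state is central.

Which of the two breaking bonds goes ahead of the other? As to the sequence, the forecast that C1-N9 would change before C5-O7 along the path does not hold: along the path C1-N9 lags behind C5-O7.

How do the remaining bonds relate to the new bond at oxygen? In the computed sequence, along the path C5-N9 changes before C1-O7, and along the path C1-O7 lags behind C1-N9.

Does the path then divide into separate parts? Regarding its shape, the blind forecast that the path would run in two stages does not hold: the path has a single stage.

What is left to look at is the product end, where oxygen has yet to settle on C1 and nitrogen already stands on C5. Close to the end, at 99% of the stretch of the path in which the bonds change the electronic energy at B3LYP-D3(BJ)/def2-SVP in the gas phase is 19.8 kcal/mol above the minimum at the reactant end of the path, with C5-N9 at 1.43 Å (bond order 1.02), C1-O7 at 1.70 Å (0.74), C5-O7 at 2.41 Å (0.02), C1-N9 at 2.44 Å (0.04).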